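Looking at `[H]/N=[CH:7]/N` and `C=[C:5]=[CH:9][CH:1]=[O:3]`, the forecaster thought at once of a ring: it pictured the hydrogen H7 going from C7 to O3 while C7 bonds to C5, an ene-type group transfer as it would call it.

What the drawings give me, for later. C7 is the amidine carbon; it carries both nitrogens and H7. In the other reactant, C5 is the middle carbon of the allene, C9 sits next to it, and C1 with O3 is the aldehyde group. In the product `[H]/N=[C:7](/N)[C:5](=C)/[CH:9]=[CH:1]\[OH:3]` the bond C7-C5 forms, O3-H7 forms, and C7-H7 breaks. Inside the chain, C1-O3 drops to a single bond, C1-C9 rises to a double bond, and C5-C9 drops to a single bond. The reacting atoms H7, C7, C5, C9, C1 and O3 close a ring of six atoms at the transition state.

Now the reasoning toward the guesses. The forecaster reasoned that the two nitrogens on C7 should let H7 leave with protic character, and that C7 would keep the electron pair for the new carbon-carbon bond. It thought C5 should be the most electrophilic site of the allenyl aldehyde, and that O3 would be a competent acceptor for the hydrogen. On the barrier, the forecaster argued that breaking an amidine carbon-hydrogen bond should be costly when neither a metal nor a strong base helps. It also expected a cyclic transition state of this type to be tight, so that the barrier should come out on the costly side. For the geometry, the forecaster pictured balanced bonding: the new carbon-carbon contact would be stretched beyond its final value, and H7 would sit roughly equally shared between C7 and O3. The forecaster judged the conjugated product to be reasonably stabilised, so it expected some release of energy. From that and the balanced bonding, the forecaster concluded that the transition state should be central.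

The RGD1 data set reports no path followed from this saddle point at a DFT level; it assigned the saddle point to this reaction with a trained classifier. The saddle point and the energies are the set's: electronic energies at B3LYP-D3/TZVP in the gas phase, each side as the set optimised it, each molecule on its own. Ours, at B3LYP-D3(BJ)/def2-SVP on the set's geometries, are the bond orders (Wiberg, IAO basis) and the IAO charges.

Geometry of the ring comes before anything else. The carbon-carbon contact: the optimised saddle point has C7-C5 at 2.13 Å at the transition state. For this distance, the forecast of 2.20 Å for C7-C5 is 0.07 Å longer than the calculated value and counts as a hit. Next the hydrogen, which shows O3-H7 at 1.29 Å on the oxygen side and C7-H7 at 1.33 Å on the carbon side. About the oxygen side: the forecast of 1.30 Å for O3-H7 is 0.01 Å longer than the calculated value and counts as a hit.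

Bond orders next, for the same three bonds. In the calculation, the bond order of C7-C5 at the transition state, 0.35, and that of O3-H7, 0.38, are about the same, and the breaking bond keeps a C7-H7 bond order of 0.47 at the transition state. The chain between C5 and O3 is worth noting too: there the analysis finds a C1-O3 bond order of 1.42, a C1-C9 bond order of 1.41 and a C5-C9 bond order of 1.38.

How much of each bond's change is done at the saddle point? For the carbon-carbon bond, C7-C5 stands at 36% of its change in bond order. For the two bonds to hydrogen, O3-H7 stands at 47% of its change in bond order, and C7-H7 stands at 50% of its change in bond order. Compared directly, at the transition state, C7-H7 and O3-H7 are about equally far along. Over the set, on average the three forming and breaking bonds stand at 45% of their change in bond order at the transition state, and the same analysis yields a synchronicity of 0.91 at the transition state. The blind forecast that the transition state would be central holds: this is a central transition state.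

Energies to finish. From reactants to product the calculation gives a reaction energy that comes to -21.8 kcal/mol. The way back has a reverse barrier of 57.9 kcal/mol above the product. In the forward direction the saddle point stands as a 36.1 kcal/mol barrier above the separate reactants. Regarding that height, the blind forecast of 32.0 kcal/mol for the barrier lies 4.1 kcal/mol under the calculated value.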